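Start with what you can read off the drawing: a bromophenyl ring sits on one reacting carbon, and a methyl group closes the chain at the other reacting carbon: `Brc1ccc([C:4]#[N+:5][CH-:8]/[CH:1]=[CH:2]\[CH3:9])cc1>>Brc1ccc(/[CH:4]=[N:5]/[CH:8]=[CH:1]\[CH:2]=[CH2:9])cc1`. As drawn, from left to right, this step is a [1,6] shift of hydrogen from a methyl group, cis to the dipole on the far carbon of the vinyl group, to the nitrile carbon of a C-vinyl nitrile ylide, giving a 2-azatriene. What is the reactant? C4 carries the ring, with bromine para to it, and a triple bond joins C4 to N5. N5 bears the formal positive charge. Its other neighbour, C8, bears the formal negative charge and one hydrogen. From C8 the chain runs to C1, which is double-bonded to C2, and C2 carries the methyl carbon C9. What is the product? It has no formal charges, and C4 bears the former H9 beside the ring and a double bond to N5. Which bonds change? H9-C9 breaks and H9-C4 forms, as H9 passes from C9 to C4. C9-C2 rises to a double bond, which makes C9 a methylene end. C2-C1 drops to a single bond, and C1-C8 rises to a double bond. Barriers are heights above the reactant at its lowest located minimum; a solvent model enters by single points alone, on the geometries optimised in the gas phase; barriers are told in electronic energy, at B3LYP-D3(BJ)/def2-SVP. In the gas phase this step's barrier is 11.7 kcal/mol; in a conductor-like polarizable continuum model of acetonitrile it is 12.8 kcal/mol, a shift of +1.1 kcal/mol with the change of medium. In the class as counted, 166 steps, the barrier shifts by a median of +1.2 kcal/mol, in eight of ten steps by +0.8 kcal/mol to +1.5 kcal/mol; this step does not belong to those counted and lies within that span. Where a further step of this class comes in, add 1.2 kcal/mol to its barrier in the gas phase to estimate the one in the conductor-like model of acetonitrile, plus or minus 0.4 kcal/mol (so far does the span reach from its median); the margin is on the shift alone, not on how true the continuum model is. This step's barrier by the rule is 11.7 kcal/mol plus 1.2 kcal/mol, which is 12.9 kcal/mol; the calculation in the conductor-like model of acetonitrile gives 12.8 kcal/mol, so that 0.1 kcal/mol lies between the two, inside the margin; had nothing been added, 1.1 kcal/mol would lie between the two.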